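Which bonds are made and which are broken in `Clc1ccc[n:1]c1.FC(F)(F)[C:6](=[O:5])[O:3][OH:2]>>Clc1ccc[n+:1]([O-:2])c1.FC(F)(F)[C:6]([OH:5])=[O:3]`, and between which named atoms?

As drawn, from left to right, this step is an oxidation of a pyridine at nitrogen to its N-oxide by a peracid.

N1-O2 and H2-O5 are the new bonds on the product side, and O2-H2 and O2-O3 are gone. The first reactant, `Clc1ccc[n:1]c1`, is a pyridine, a six-membered ring of five carbons and one nitrogen, with a chlorine atom on one of the carbons. The ring nitrogen is N1, neutral as drawn and bearing no hydrogen, and one ring carbon stands between it and the carbon that carries the chlorine. The second reactant, `[O:5]=[C:6]([O:3][OH:2])C(F)(F)F`, is the peracid: C6 carries a trifluoromethyl group, a double bond to O5 and a single bond to O3, and O3 is joined to O2, which bears H2. The oxygen O2 has no formal charge here, and N1 and O2 stand in separate molecules. On the product side, `[O-:2][n+:1]1cccc(Cl)c1` is the N-oxide of that pyridine: O2 is bonded to N1 alone, N1 carries a formal plus charge and O2 a formal minus charge. The other product, `[O:3]=[C:6]([OH:5])C(F)(F)F`, is trifluoroacetic acid, which holds every atom of the peracid except O2. Within it, O3-C6 rises to a double bond and C6-O5 drops to a single bond. The former H2 now stands on O5, which leaves a hydroxyl group at C6.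

The class is one in which two molecules become two others; geometries, harmonic frequencies and energies are all computed at B3LYP-D3(BJ)/def2-SVP in the gas phase; a reaction energy here is the product side's energy less the reactant side's, taken between the separate, relaxed molecules of the two sides. In electronic energy the reaction energy is -28.1 kcal/mol, with zero-point energy -27.4 kcal/mol: this step's correction comes to +0.7 kcal/mol. Zero-point energy is what vibrations hold even at absolute zero: the correction is the product side's zero-point energy less the reactant side's. Whatever the class, over 2,488 computed steps in which two molecules become two others, the largest with 24 non-hydrogen atoms, the correction has a median of +1.2 kcal/mol, and four in five lie between -0.2 kcal/mol and +1.8 kcal/mol; without a class to go by, the rule by the count of molecules gives the estimate: the electronic reaction energy itself, with a margin of 1.8 kcal/mol. A step run backwards has the opposite correction, though, so that estimate holds only for steps like those counted. For the 58 steps counted in this class alone the correction has a median of +0.6 kcal/mol and spans +0.5 kcal/mol to +0.7 kcal/mol in four cases of five; the step told here stands at the upper end of that range. With the class known, add 0.6 kcal/mol to a further step's electronic reaction energy to get the one with zero-point energy, with a margin of 0.1 kcal/mol, that range's farthest reach from its median, which covers at least four in five of the counted steps; what the margin covers is the correction's spread, not the error of a reaction energy. Worked on this step, the rule by the count of molecules keeps -28.1 kcal/mol; the calculation has -27.4 kcal/mol; the two lie 0.7 kcal/mol apart, inside the count's margin of 1.8 kcal/mol. With the class known, -28.1 kcal/mol plus 0.6 kcal/mol comes to -27.5 kcal/mol, which leaves 0.1 kcal/mol to the computed -27.4 kcal/mol, inside the class's margin of 0.1 kcal/mol; the nearer estimate is the class's.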